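Which bonds have to be made and broken in `C[C:1]#[N+:2][S-:9].FC(F)(F)/[N:7]=[CH:3]/c1ccccc1>>C[C:1]1=[N:2][S:9][C@@H:3](c2ccccc2)[N:7]1C(F)(F)F`?

The step drawn here, read from left to right, is a 1,3-dipolar cycloaddition of a nitrile sulfide to an imine.

Two bonds form: C1-N7 and S9-C3. None of the bonds drawn on the left is lost outright. Two multiple bonds change their drawn order: C1-N2, triple on the left, is double on the right, and N7-C3 drops to a single bond.

What are the two molecules on the left? The nitrile sulfide carries a methyl group on C1, and its formal charges stand on two neighbouring atoms, positive on N2 and negative on S9. The imine carries a trifluoromethyl group on N7, while C3 holds a phenyl group and one hydrogen.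

What is the molecule on the right? The product contains a five-membered ring of two carbons, two nitrogens and one sulfur, and it carries no formal charge.

What does each reacting atom look like on the product side? C1 has a double bond to N2 and single bonds to N7 and the methyl carbon. N7 is bonded to three carbons: C1, C3 and the carbon of the trifluoromethyl group. S9 is a neutral sulfur with two single bonds, one of them to C3. C3 bears four different substituents, S9, N7, the phenyl group and hydrogen, and the drawing gives this stereocentre one definite configuration.

Reaction energies are differences between the separate, relaxed molecules of the two sides; both levels are run on one set of geometries, from B3LYP-D3(BJ)/def2-SVP; electronic energies in the gas phase are used throughout.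

This step's reaction energy reads -35.9 kcal/mol at M06-2X/def2-TZVP and -41.2 kcal/mol at ωB97M-V/def2-TZVP: a shift of -5.3 kcal/mol.

In this class, with 69 steps counted, the shift has a median of -4.5 kcal/mol, eight of ten from -5.3 kcal/mol to -3.7 kcal/mol; this step is among those counted and lies at the lower end of that span.

For a further step of this class, the class's rule gives its reaction energy at ωB97M-V/def2-TZVP as the one at M06-2X/def2-TZVP less 4.5 kcal/mol, allowing 0.8 kcal/mol, that span's farthest reach from its median; the margin is on the shift between the two levels alone, not on how accurate either level is.

Applied to this step, the rule turns -35.9 kcal/mol into -40.4 kcal/mol (less 4.5 kcal/mol); the value computed at ωB97M-V/def2-TZVP is -41.2 kcal/mol, a gap of 0.8 kcal/mol, inside the margin.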